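`C[c:1]1[cH:7][nH][c:2](=O)[nH:5]1`

Question: what does replacing the methyl group on C1 by a hydroxy group do to the barrier and to the transition state of this ring contraction?

Start from the structures. The methyl member is `C[c:1]1[cH:7][nH][c:2](=O)[nH:5]1`, a ring of five atoms in which C1 is bonded to N5 and to C7, and the carbonyl carbon C2 sits between N5 and the other ring nitrogen. The whole change is `C[c:1]1[cH:7][nH][c:2](=O)[nH:5]1>>[H]/[N:5]=[C:1](\C)[CH:7]1N[C:2]1=O`. In the hydroxy member, `O=[c:2]1[nH][cH:7][c:1](O)[nH:5]1`, the skeleton is unchanged and only the group on C1 is another one; its product is `[H]/[N:5]=[C:1](\O)[CH:7]1N[C:2]1=O`. Two bonds change as drawn. C2-C7 forms, which closes a ring of three atoms made of C7, C2 and the unlabelled nitrogen. N5-C2 breaks, which opens the old ring and leaves N5 attached to C1 and to its hydrogen. C1 itself takes no part in either of these two bonds. It is the direct neighbour of both N5 and C7, and with C2 these atoms form the ring of four reacting atoms at the transition state.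

The open questions follow from that position. How high is the barrier in each member? How far have the two bonds next to the varied group come at the saddle point? Where does the step end?

For the energies, energies are given in electronic energy at ωB97M-V/def2-TZVP//B3LYP-D3(BJ)/def2-SVP in the gas phase, unless something else is named, and a barrier is counted from the minimum at the reactant end of the path. The calculation gives the answer to the barrier question directly: from the methyl member to the hydroxy member the barrier in electronic energy above the minimum at the reactant end of the path at ωB97M-V/def2-TZVP//B3LYP-D3(BJ)/def2-SVP in the gas phase goes down by 10.7 kcal/mol, from 81.7 kcal/mol to 71.0 kcal/mol.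

Now the transition states; by bond order is meant the Wiberg bond order in the IAO basis, at B3LYP-D3(BJ)/def2-SVP. The bond to N5 comes up for inspection, N5 being a neighbour of C1. In the calculation, at the transition state of the methyl member, N5-C2 is further along than C2-C7. Likewise, N5-C2 is further along than C2-C7 at the transition state of the hydroxy member. The calculated saddle point has 2.06 Å for C2-C7 and 2.29 Å for N5-C2 at the transition state of the methyl member. Its counterpart has 2.08 Å for C2-C7 and 2.26 Å for N5-C2 at the transition state of the hydroxy member. Set side by side, the two members are about the same in the C2-C7 distance, the share of its change in bond order that C2-C7 has made and the share of its change in bond order that N5-C2 has made, all at the transition state. As for the place on the path, the calculation finds that the transition state is central in both members.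

What remains is the end of the step, where the imine carbon C1 still carries the varied group. According to the calculation, the reaction energy in electronic energy between the minima at the two ends of the path at ωB97M-V/def2-TZVP//B3LYP-D3(BJ)/def2-SVP in the gas phase for the hydroxy member, 40.7 kcal/mol, is lower than that for the methyl member, 52.2 kcal/mol.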